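`c1coc(-c2cc(-c3cc[c:3]([Br:4])o3)cc(-c3ccsc3)n2)c1.[Cu:2]<-1([N:1]2C(CCC2)=O)<-[n]2ccc(cc2-c2[n]1ccc(c2)C(C)(C)C)C(C)(C)C`

On both sides of this step the central pyridine carries its furan rings and its thiophene ring, and the lactam ring and the bipyridine stay on Cu2. Here is the full change: `c1coc(-c2cc(-c3cc[c:3]([Br:4])o3)cc(-c3ccsc3)n2)c1.[Cu:2]<-1([N:1]2C(CCC2)=O)<-[n]2ccc(cc2-c2[n]1ccc(c2)C(C)(C)C)C(C)(C)C>>[Cu:2]<-1(<-[n]2c(cc(C(C)(C)C)cc2)-c2cc(cc[n]21)C(C)(C)C)([N:1]1C(CCC1)=O)([c:3]1ccc(-c2cc(nc(c2)-c2cscc2)-c2occc2)o1)[Br:4]`. The step is the cleavage of an aryl-halogen bond at a neutral copper complex, an oxidative addition. At the start Cu2 carries di-tert-butylbipyridine and a deprotonated pyrrolidinone, with N1 as the lactam nitrogen, and C3 is the furan carbon bonded to the ring oxygen and to Br4. Both energies and geometries were computed with OrbMol v2, which is a neural network potential. As the drawing has it, Cu2-C3 and Cu2-Br4 form, and C3-Br4 breaks. The two molecules form one complex at the start, and at the start the aryl halide lies beside the complex and is not bound to Cu2, so the barrier holds its whole approach.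

The forecaster had the drawing, the kind of step, the method and a note on the starting form, and no number. The forecaster took Cu2 for an electron-rich centre, held by the neutral bipyridine and fed by the anionic N1, whose amidate raised the filled metal orbitals and could support the metal once it had given electrons to the new bonds. The tert-butyl groups, it judged, gave modest donation and stood too far off to crowd the site. It reasoned that C3 was electron-rich, with a somewhat weakened, polarised bond to Br4 and mild withdrawal from the pyridyl substituent. It pictured one concerted saddle point, with Cu2 first holding the furan edge side-on and then inserting. That insertion seemed costly for copper, with nothing around the gas-phase complex to ease the charge building as Br4 left, and dispersion contact in the starting minimum added a little, which pointed to a high but accessible barrier. The product seemed uphill, the new bonds to Cu2 failing to repay the broken bond and the lost filled shell. It placed the saddle point fairly late, with Cu2-C3 almost formed and C3-Br4 well stretched.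

Now for the calculated path. All three points were computed with paired spins, as a singlet. OrbMol v2 was fitted to ωB97M-V/def2-TZVPD, and a small network trained at that level on like steps corrected its electronic energies. Zero-point energy is left out of the electronic energies. The zero is the first minimum, in gas-phase electronic energy. The path passes a saddle point 24.4 kcal/mol above the start. The barrier counts from one conformer and arrangement of the partners, and a lower one is not ruled out. The step ends 16.4 kcal/mol above its start, and the profile gives 8.0 kcal/mol for the reverse step. On the barrier the forecaster named 27.0 kcal/mol, which is 2.6 kcal/mol too high. The guess for end minus start, 9.0 kcal/mol, proved 7.4 kcal/mol too low.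

Next come the atoms around the metal. At the saddle point Cu2-C3 is 2.00 Å, at the end 1.87 Å. The guess of 2.00 Å for Cu2-C3 at the saddle met the computed value. At the transition state Cu2-Br4 is 2.37 Å, at the end 2.31 Å. Cu2-N1 is 1.97 Å in the transition state and 1.90 Å at the end. The angle C3-Cu2-Br4 is 61° at the transition state and 90° at the end. The angle N1-Cu2-C3 is 91° at the saddle point and 83° at the end. At the transition state C3-Br4 reads 2.23 Å; it is 1.86 Å at the start and 2.97 Å at the end. For C3-Br4 at the transition state the guess stood at 2.25 Å, 0.02 Å too long.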